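Let us start by putting the first partner on the board: `C/[N+:8]([CH2-:9])=[CH:6]/c1ccc(F)cc1`. The methylene end C9 sits on N8, which also bears a methyl group, and C6 at the other end carries a fluorophenyl ring. Beside it we write the alkyne `FC(F)(F)[C:1]#[CH:4]`, with the trifluoromethyl group on C1 and a bare hydrogen on C4. Our second alkyne is `Cl[C:1]#[CH:4]`, with chlorine in that same place on C1.

Here is the reaction as drawn for the first pair: `C/[N+:8]([CH2-:9])=[CH:6]/c1ccc(F)cc1.FC(F)(F)[C:1]#[CH:4]>>C[N:8]1[CH2:9][C:1](C(F)(F)F)=[CH:4][C@@H:6]1c1ccc(F)cc1`. Two bonds form, C6-C4 and C9-C1, while C6-N8 drops to a single bond and C1-C4 drops from a triple to a double bond. A ring of five atoms closes through N8. The one change we have made sits on C1 itself, an atom that takes on a new bond.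

What should that change do? The forecaster reasoned that the barrier would depend mainly on how low the accepting orbital of the alkyne would lie. It argued that the trifluoromethyl group would pull that orbital down, having no lone pair to feed back into the triple bond. Chlorine was expected to give back part of its pull through its lone pairs and to leave the orbital higher. The forecaster concluded that the trifluoromethyl member would have the lower barrier, and it guessed a size for the gap.

Now the energies. The setting, unless another is named: electronic energy, ωB97M-V/def2-TZVP//B3LYP-D3(BJ)/def2-SVP, the gas phase, with a barrier measured from the separated molecules. The blind forecast that the trifluoromethyl member would have the lower barrier holds: the barrier in electronic energy above the separated molecules at ωB97M-V/def2-TZVP//B3LYP-D3(BJ)/def2-SVP in the gas phase for the chloro member, 1.2 kcal/mol, is higher than that for the trifluoromethyl member, -4.8 kcal/mol. The blind forecast of 3.0 kcal/mol for the gap by which the trifluoromethyl member would lie below the other, both barriers taken in electronic energy above the separated molecules at ωB97M-V/def2-TZVP//B3LYP-D3(BJ)/def2-SVP in the gas phase, came out 3.0 kcal/mol too small. In the calculation, the barrier in electronic energy above the separated molecules at ωB97M-V/def2-TZVP//B3LYP-D3(BJ)/def2-SVP in the gas phase of the trifluoromethyl member lies 6.0 kcal/mol below that of the chloro member.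

Let us turn to the transition states. The group we changed stands on C1, at one end of the new bond C9-C1. The question on the board is how far that bond has come. We need one definition for this: by bond order is meant the Wiberg bond order in the IAO basis, at B3LYP-D3(BJ)/def2-SVP. C9-C1 stands at 15% of its change in bond order at the transition state of the trifluoromethyl member, and C9-C1 stands at 20% of its change in bond order at the transition state of the chloro member.

The other new bond, C6-C4, ends on C4, the neighbour of C1. We set the two new bonds beside each other in each member. At the transition state of the trifluoromethyl member, C9-C1 and C6-C4 are about equally far along, and C9-C1 and C6-C4 are about equally far along at the transition state of the chloro member. Now we take both members at once. The two members are about the same in the mean share of their change in bond order that the two forming bonds have made and the share of its change in bond order that C6-C4 has made, all at the transition state.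

Where on the path do the two saddle points stand? The transition state is early in both members. How evenly do the two new bonds change? The synchronicity at the transition state of the chloro member, 0.87, is smaller than that at the transition state of the trifluoromethyl member, 0.96.

And where does the step end? We draw the two products, `CN1CC(C(F)(F)F)=C[C@@H]1c1ccc(F)cc1` and `CN1CC(Cl)=C[C@H]1c1ccc(F)cc1`. The reaction energy in electronic energy between the separate, relaxed molecules of the two sides at ωB97M-V/def2-TZVP//B3LYP-D3(BJ)/def2-SVP in the gas phase for the chloro member, -93.7 kcal/mol, and that for the trifluoromethyl member, -94.1 kcal/mol, are about the same.

We finish with one more pair of barriers: the barrier in electronic energy above the separated molecules at B3LYP-D3(BJ)/def2-SVP in the gas phase for the chloro member, -0.7 kcal/mol, is higher than that for the trifluoromethyl member, -7.0 kcal/mol.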